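I start with the drawing. One molecule is `C[C:6]#[N+:1][CH2-:8]`. C6 carries a methyl group and is bonded to N1. C8 is a bare methylene end on the other side of N1. The drawing puts a formal positive charge on N1 and a formal negative charge on C8. The other molecule is `C/[CH:7]=[CH:5]\CC#N`. Its double bond joins C7 and C5. C7 carries a methyl group. C5 carries a cyanomethyl group, with the cyano group one methylene away from the double bond.

The four reacting atoms are C6, C8, C7 and C5. I see two ways to join them. Path 1 forms C6-C7 and C8-C5: `C[C:6]#[N+:1][CH2-:8].C/[CH:7]=[CH:5]\CC#N>>C[C:6]1=[N:1][CH2:8][C@@H:5](CC#N)[C@H:7]1C`. Path 2 forms C6-C5 and C8-C7: `C[C:6]#[N+:1][CH2-:8].C/[CH:7]=[CH:5]\CC#N>>C[C:6]1=[N:1][CH2:8][C@@H:7](C)[C@H:5]1CC#N`. On either path the bond between C7 and C5 drops to a single bond, and the triple bond between C6 and N1 drops to a double bond. The products are `C[C:6]1=[N:1][CH2:8][C@@H:5](CC#N)[C@H:7]1C` and `C[C:6]1=[N:1][CH2:8][C@@H:7](C)[C@H:5]1CC#N`. Each product has a five-membered ring. In the product of path 1, the methyl-bearing C7 stands next to C6. In the product of path 2, the cyanomethyl-bearing C5 stands there. The fork is a question of which group lands beside C6.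

The forecaster thought that the cyano group stood too far from the double bond to pull strongly on C5. The forecaster reasoned that the methyl-bearing C6 would sit best beside C7 with its smaller substituent. The forecaster expected that the compact C8 would tolerate the cyanomethyl group on C5. The forecaster judged that C5 would be marginally the more electrophilic alkene carbon and that this would suit attack by C8, but that ranking is probably mistaken, as the inductive pull of the cyanomethyl group should make C7 the more electrophilic one. The forecaster expected that path 1 would have the lower barrier.

The level is ωB97M-V/def2-TZVP//B3LYP-D3(BJ)/def2-SVP in the gas phase, the energies are given in electronic energy and a barrier is counted from the separated molecules, unless something else is named. Turning to the two barriers, the blind forecast that path 1 would have the lower barrier does not hold: the barrier in electronic energy above the separated molecules at ωB97M-V/def2-TZVP//B3LYP-D3(BJ)/def2-SVP in the gas phase on path 1, 5.2 kcal/mol, and that on path 2, 5.0 kcal/mol, are about the same.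

Now I go to the geometries. How far has each new bond come? I need a measure for that. By bond order is meant the Wiberg bond order in the IAO basis, at B3LYP-D3(BJ)/def2-SVP.

I take path 1 now. In the optimised structure, C8-C5 at the transition state of path 1, 2.59 Å, is longer than C6-C7, 2.34 Å. C6-C7 has made 26% of its change in bond order at the transition state of path 1, and C8-C5 has made 23% of its change in bond order. At the transition state of path 1, C6-C7 and C8-C5 are about equally far along.

I move on to path 2. Its optimised structure has this: C6-C5 at the transition state of path 2, 2.44 Å, and C8-C7, 2.44 Å, are about the same. C6-C5 has made 24% of its change in bond order at the transition state of path 2, and C8-C7 has made 26% of its change in bond order. At the transition state of path 2, C8-C7 and C6-C5 are about equally far along.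

Where does each saddle point stand on its path? The transition state is early in both paths.

I set the two barriers side by side. The barrier in electronic energy above the separated molecules at ωB97M-V/def2-TZVP//B3LYP-D3(BJ)/def2-SVP in the gas phase of path 2 and that of path 1 lie 0.2 kcal/mol apart, which counts as about the same. Path 2 and path 1 lie too close to name a winner.

Now the two products. The reaction energy in electronic energy between the separate, relaxed molecules of the two sides at ωB97M-V/def2-TZVP//B3LYP-D3(BJ)/def2-SVP in the gas phase on path 1, -78.9 kcal/mol, is lower than that on path 2, -77.8 kcal/mol.

One check on the barriers remains. In the calculation, the barrier in electronic energy above the separated molecules at B3LYP-D3(BJ)/def2-SVP in the gas phase on path 1, 2.0 kcal/mol, and that on path 2, 1.8 kcal/mol, are about the same.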